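In `N/[N:1]=[C:2](\N)[C:4](=[O:3])[NH:7]N>>N[N:1]([C:2](N)=[C:4]=[O:3])[NH:7]N`, N7-N1 has to be made and N7-C4 has to be broken: what does that do to this molecule?

The class of this step gathers steps that start from one molecule, drawn from a public data set and recomputed at one level, in each of which, as here, a nitrogen-nitrogen bond forms, a carbon-nitrogen bond breaks, a carbon-carbon single bond becomes a double bond and a carbon-nitrogen double bond becomes a single bond. Of a structure only the changing bonds, and which of them have an atom in common, decide on membership; 9 non-hydrogen atoms is the largest member's size.

Let us read the reactant along its open chain. N1 carries an amino group and is joined to C2 by a double bond. C2 carries a second amino group and is bonded to C4, the carbon of a carbonyl group whose oxygen is O3. C4 also holds N7, which bears one hydrogen and an amino group of its own, and this end of the molecule is a hydrazide. In the drawing, N7 and N1 are separated by C4 and C2, with neither nitrogen bonded to the other.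

The new bond N7-N1 forms between those two nitrogens, and N7-C4 breaks. C2-N1 drops to a single bond, and C4-C2 rises to a double bond. At the saddle point, four of the five labelled atoms form a ring, and the other labelled atom lies outside it.

The product is a ketene. C4 now bears no nitrogen, and its two double bonds go to C2 and O3. N1 now has three single bonds, to its amino group, to C2 and to N7, which places four nitrogen atoms in an unbranched row.

B3LYP-D3(BJ)/def2-SVP for energies, geometries and harmonic frequencies alike, an ideal gas at 298.15 K and 1 atm; in this class one molecule passes through the saddle point, and barriers count from the minimum at the reactant end of the path. A free energy of activation holds more than the electronic barrier: the changes in zero-point energy and thermal enthalpy, and the entropy change times minus the temperature. -1.5 kcal/mol: that is the correction of this step, whose barrier is 83.7 kcal/mol in electronic energy and 82.2 kcal/mol in free energy. Four in five of 56 counted steps of the class show a correction from -2.5 kcal/mol to -0.6 kcal/mol, median -1.5 kcal/mol; this step's correction lies inside that range. A margin of 1.0 kcal/mol around the electronic barrier less 1.5 kcal/mol took in at least four in five of these steps: keep it for a further step. For this step the median correction gives 82.2 kcal/mol, the computed barrier 82.2 kcal/mol: a gap of 0.0 kcal/mol, inside the margin.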